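Reading the drawing of `C[C:9]1=[CH:2]C1`: C9 carries a methyl group, C2 carries one hydrogen, and the two are joined by the ring double bond of this methylcyclopropene. The third ring atom is an unlabelled methylene carbon, bonded to C9 and to C2, and that closes a three-membered ring. The two alkene carbons are therefore different: one has a methyl group and the other has a hydrogen.

The other molecule is isopropyl azide, `CC(C)[N:5]=[N+:6]=[N-:8]`. N5 carries the isopropyl group, whose central carbon holds two methyl groups and one hydrogen. N6 is the middle nitrogen, with the formal plus charge. N8 is the terminal nitrogen, with the formal minus charge and no substituent.

Whole reaction, for later reference: `CC(C)[N:5]=[N+:6]=[N-:8].C[C:9]1=[CH:2]C1>>CC(C)[N:5]1[N:6]=[N:8][C@@H:2]2C[C@:9]12C`.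

N5 attaches to the methyl-bearing carbon and N8 to the hydrogen-bearing carbon: N5-C9 forms and N8-C2 forms. These are the two new bonds. N5-N6 drops to a single bond, and C9-C2 drops to a single bond. No bond breaks as drawn. At the transition state the reacting atoms N5, N6, N8, C2 and C9 form a ring of five atoms.

The product is `CC(C)[N:5]1[N:6]=[N:8][C@@H:2]2C[C@@:9]21C`. Its five-membered ring holds three nitrogens and two carbons, in the sequence N5, N6, N8, C2, C9. The three-membered ring stays, and the two rings share the C9-C2 bond, giving a fused bicycle. The isopropyl group stays on N5, which is now a neutral nitrogen with three single bonds: to the isopropyl carbon, to N6 and to C9. N6 and N8 are joined by a double bond in the drawn product, and the formal charges are gone. The methyl group stays on C9, which now holds four carbon or nitrogen neighbours: the methyl carbon, N5, C2 and the ring methylene carbon. C2 keeps its hydrogen and holds N8, C9 and the same methylene carbon.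

52 reactions that we have computed ourselves make up a card of this reaction's class: each, as drawn, a 1,3-dipolar cycloaddition of an azide to an alkene, each with a path that joins its two ends; all of them pair an azide with a cyclopropene. Energies are electronic energies at ωB97M-V/def2-TZVP//B3LYP-D3(BJ)/def2-SVP in the gas phase; a barrier counts from the separated molecules. Eight of ten barriers of the card lie between 13.7 kcal/mol and 15.8 kcal/mol; the median is 14.8 kcal/mol. As an estimate for a member left out, the median of the others has a mean absolute error of 0.9 kcal/mol; for 90% of the members it lies within two kcal/mol. Made without this reaction, the estimate is 14.7 kcal/mol. Calculated, the barrier is 15.2 kcal/mol. This barrier lies inside the span in which eight of ten of the card's barriers lie. At 0.5 kcal/mol too low, the estimate's miss is about as large as the card's mean error of 0.9 kcal/mol. At the saddle point, for N5-C9 the card's middle eight tenths run from 2.21 Å to 2.31 Å, the card's estimate is 2.25 Å, the calculated length 2.24 Å; for N8-C2 the card's middle eight tenths run from 2.19 Å to 2.26 Å, the card's estimate is 2.23 Å, the calculated length 2.24 Å. Judged by how far the bond changes have come, the transition state is early.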